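`C[N:5]1[C:4](=[O:7])[C:8](=[O:9])[C:10](C(=O)C(F)(F)F)=[C:3]1C(F)(F)F`

The forecaster thought of C4 at once, the carbonyl carbon flanked by N5 and C8. The reaction as drawn is `C[N:5]1[C:4](=[O:7])[C:8](=[O:9])[C:10](C(=O)C(F)(F)F)=[C:3]1C(F)(F)F>>C/[N:5]=[C:3](\C(F)(F)F)[C:10](C(=O)C(F)(F)F)=[C:8]=[O:9].[C-:4]#[O+:7]`.

As drawn, from left to right, this step is a loss of carbon monoxide from a pyrrole-2,3-dione to an imidoylketene.

What can be read off the drawing? The five-membered ring holds N5, C4, C8, C10 and C3. N5 carries a methyl group, C3 a trifluoromethyl group and C10 a trifluoroacetyl group, while C4 and C8 each carry a carbonyl oxygen. On the right-hand side C4 and O7 stand apart as triply bonded carbon monoxide, and the open chain has a double bond between N5 and C3 and a single bond between C3 and C10, and ends in the ketene carbon C8, now doubly bonded to C10. The bonds N5-C4 and C4-C8 break.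

Which of these two bonds would give way more readily? The forecaster reasoned that nitrogen lone-pair donation would stabilize N5-C4 and make it the more reluctant of the two. It reasoned that a bond between two adjacent carbonyl carbons would be intrinsically weak and polarized. The forecaster concluded that C4-C8 should be stretched furthest at the transition state, with N5-C4 stretched less.

How hard would the whole step be? The forecaster judged that the trifluoromethyl and trifluoroacetyl groups would lower the barrier somewhat. It thought that the released carbon monoxide would bring little electronic driving force. The forecaster inferred a figure for the barrier from these points. It concluded that the two stretched bonds would place the transition state in a central position between reactant and products.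

Now to the calculation, and to the shape of the path. The path runs in one stage, and the saddle point on it has a single imaginary frequency of 224i cm-1.

How high is that saddle point? Unless something else is named, an energy here is an electronic energy at ωB97M-V/def2-TZVP on geometries from B3LYP-D3(BJ)/def2-SVP in the gas phase, and a barrier is counted from the reactant at its lowest located minimum. In the calculation, keeping the structures of the saddle point and of the minima on both sides as B3LYP-D3(BJ)/def2-SVP gave them, the barrier in electronic energy above the reactant at its lowest located minimum in the gas phase is 42.3 kcal/mol at B3LYP-D3(BJ)/def2-SVP, 39.8 kcal/mol at B3LYP-D3(BJ)/6-31G(d), 36.5 kcal/mol at B3LYP-D3(BJ)/def2-TZVP, 41.2 kcal/mol at M06-2X/6-31G(d) and 39.0 kcal/mol at ωB97M-V/def2-TZVP. The blind forecast of 39.0 kcal/mol for the barrier in electronic energy above the reactant at its lowest located minimum at ωB97M-V/def2-TZVP//B3LYP-D3(BJ)/def2-SVP in the gas phase is exactly the calculated value and counts as a hit.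

What lies on the far side of the saddle point? The computed step carries a 22.5 kcal/mol reaction energy in electronic energy between the separate, relaxed molecules of the two sides at ωB97M-V/def2-TZVP//B3LYP-D3(BJ)/def2-SVP in the gas phase.

What does a surrounding continuum do to the climb? Going from the gas phase to the SMD (solvation model based on density) continuum model of toluene at B3LYP-D3(BJ)/def2-SVP, in electronic energy, raises the barrier, counted from the reactant at its lowest located minimum, by 3.8 kcal/mol. Going from the gas phase to the SMD (solvation model based on density) continuum model of acetonitrile at B3LYP-D3(BJ)/def2-SVP, in electronic energy, raises the barrier, counted from the reactant at its lowest located minimum, by 6.3 kcal/mol.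

What are the lengths at C4? The optimised path takes the bond to the ring nitrogen from an N5-C4 distance of 1.41 Å at the reactant end of the path to an N5-C4 distance of 2.13 Å at the transition state. The forecast of 1.72 Å for N5-C4 is 0.41 Å shorter than the calculated value. The bond to the neighbouring carbonyl carbon runs from a C4-C8 distance of 1.56 Å at the reactant end of the path to a C4-C8 distance of 2.14 Å at the transition state. The forecast of 2.10 Å for C4-C8 is 0.04 Å shorter than the calculated value and counts as a hit. The guess that C4-C8 would be stretched furthest does not hold: N5-C4 has lengthened more.

What does the imaginary mode do at these two bonds? N5-C4 makes up 40% of the stretching of the two breaking bonds in the imaginary mode, and C4-C8 makes up 60% of the stretching of the two breaking bonds in the imaginary mode.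

How far has the step come at the saddle point? By bond order is meant the Wiberg bond order in the IAO basis, by charge the IAO charge, at B3LYP-D3(BJ)/def2-SVP. The bond order of N5-C4 at the transition state, 0.27, and that of C4-C8, 0.32, are about the same. Around the remaining chain the computed structure has an N5-C3 bond order of 1.79 at the transition state, a C8-C10 bond order of 1.39 and a C10-C3 bond order of 1.06. The two carbonyl groups show a C4-O7 bond order of 2.37 and a C8-O9 bond order of 2.01. The charges on the departing carbon are 0.38 e on C4 at the reactant end of the path and 0.23 e on C4 at the transition state. Its ring neighbour has 0.31 e on C8 at the reactant end of the path and 0.43 e on C8 at the transition state. The two breaking bonds give a synchronicity of 0.91 at the transition state. N5-C4 has covered 76% of the way to its product bond order at the transition state, and C4-C8 has covered 64% of the way to its product bond order. The two breaking bonds have made 70% of their change in bond order on average. The blind forecast that the transition state would be central does not hold: this is a late transition state.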